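In `C=[CH:3][CH3:5]` the two hydrogens that change hands sit on neighbouring carbons. H3 is bonded to C3, a carbon of the double bond, and H5 is bonded to C5, the methyl carbon next to that double bond. In `C#C[C:4](C)=[CH2:8]` the receiving atoms are the two carbons of the double bond: C8 is a terminal methylene carbon, and C4 bears a methyl group and the ethynyl group. Set beside the products `C=[C:3]=[CH2:5]` and `C#C[CH:4](C)[CH3:8]`, the reactants show what has to change. C5-H5 breaks and C3-H3 breaks, while H5-C8 forms and C4-H3 forms. C5-C3 rises to a double bond, and C4-C8 drops to a single bond. The reacting atoms C3, C5, H5, C8, C4 and H3 form a ring of six atoms at the transition state.

The forecaster reasoned that the hydrogen on the methyl carbon is allylic and should be comparatively easy to pull away. It reasoned that the terminal methylene carbon would be open to receive that hydrogen. The vinylic hydrogen was expected to be bound much more strongly, and the forecaster thought that the substituted internal carbon would be less willing to accept it. The forecaster concluded that H5-C8 should be short at the saddle point, while C4-H3 should remain long. For the barrier, the forecaster argued that the strong vinylic bond and the costly cumulated product should make it high, and it reasoned that the easy allylic part would take something off that estimate.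

The saddle point and the energies are the RGD1 data set's: electronic energies at B3LYP-D3/TZVP in the gas phase, each side as the set optimised it, each molecule on its own. The set assigned the saddle point to this reaction with a trained classifier and reports no path followed from it at a DFT level. Bond orders (Wiberg, IAO basis) and IAO charges are ours, at B3LYP-D3(BJ)/def2-SVP on the set's geometries.

The optimised saddle point has H5-C8 at 1.22 Å and C4-H3 at 1.51 Å and C5-H5 at 1.63 Å and C3-H3 at 1.25 Å at the transition state. On the hydrogen arriving at the methylene carbon: the forecast of 1.35 Å for H5-C8 is 0.13 Å longer than the calculated value and counts as a hit. For the other new bond, the forecast of 1.55 Å for C4-H3 is 0.04 Å longer than the calculated value and counts as a hit. How far has each bond come? In bond order, H5-C8 has made 70% of its change in bond order, and C4-H3 has made 36% of its change in bond order. The blind forecast that H5-C8 would be further along than C4-H3 at the transition state holds: at the transition state, H5-C8 is further along than C4-H3. On the breaking side, C5-H5 has made 70% of its change in bond order at the transition state, and C3-H3 has made 38% of its change in bond order. Over the whole ring, on average the four forming and breaking bonds stand at 53% of their change in bond order, and the saddle point is central. The two carbon-carbon bonds of the ring show a C5-C3 bond order of 1.34 at the transition state and a C4-C8 bond order of 1.21.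

How high does this saddle point lie? The calculation gives a barrier above the separate reactants that comes to 56.4 kcal/mol. As to the height, the blind forecast of 48.0 kcal/mol for the barrier lies 8.4 kcal/mol under the calculated value. The two sides differ by a 12.7 kcal/mol reaction energy. The way back has a reverse barrier of 43.7 kcal/mol above the separate products.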